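Note to self on the isopropyl shift that throws out formaldehyde. What the forecaster could see: the drawn structures, the list of bonds that change, the level and the medium. What it could not see: any number from the calculation.

The step as drawn is `CN[O:9][CH2:6][O:8][CH:3](C)C>>CN[O:9][CH:3](C)C.[O:8]=[CH2:6]`. In the reactant `CN[O:9][CH2:6][O:8][CH:3](C)C`, the methylene carbon C6 sits between two oxygens, O8 and O9. O8 carries the isopropyl carbon C3, and O9 is bonded to the nitrogen. In the products, C3 is bonded to O9 in `CN[O:9][CH:3](C)C`, and C6 and O8 make up `[CH2:6]=[O:8]`. Reading the changes off the drawings: C3-O9 forms, C3-O8 breaks, C6-O9 breaks, and C6-O8 rises to a double bond. The four reacting atoms C3, O8, C6 and O9 make a ring of four atoms at the saddle point.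

Now the forecast. The forecaster reasoned that moving a saturated carbon from one oxygen to the other through so small a ring is electronically disfavoured, so the barrier should be high. It thought several features would soften this. The forecaster argued that C3, with its two methyl groups, could take on cation character. It reasoned that the oxygen being left would carry the departing negative charge well as it becomes a carbonyl oxygen. The forecaster judged O9 a reasonable nucleophile toward the cationic centre, and it thought the nitrogen lone pair could assist. The forecaster pictured an ion-pair-like transition state, and it expected the barrier to be softened accordingly.

On geometry, the forecaster expected C3-O8 to be strongly stretched, since it thought the cationic centre must develop before O9 can bond to it. It expected C6-O9 to be stretched less, since it reasoned that the carbonyl would come from the collapse and would not precede it. The forecaster assumed a mildly uphill reaction, so it expected a central transition state.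

Next, what the calculation gives, geometry before energies. The saddle point has C3-O9 at 2.27 Å and C3-O8 at 2.46 Å and C6-O9 at 1.55 Å at the transition state. For reading what comes next: bond orders are Wiberg bond orders in the IAO basis and charges are IAO charges, at B3LYP-D3(BJ)/def2-SVP on the data set's geometries. The calculation gives a C3-O8 bond order of 0.25 at the transition state and a C6-O9 bond order of 0.72. The carbonyl bond in the making shows a C6-O8 bond order of 1.31. On how far each has come: C3-O8 stands at 73% of its change in bond order, and C6-O9 stands at 26% of its change in bond order. For the new bond, C3-O9 stands at 30% of its change in bond order. Over the set, on average the three forming and breaking bonds stand at 43% of their change in bond order. For the charges, the calculation gives a charge of 0.13 e on C3 and a charge of -0.62 e on O8.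

Convention for the energies: barriers are counted from the reactant as the data set optimised it on its own; unless something else is named they are given in electronic energy, in the gas phase, at B3LYP-D3/TZVP. The RGD1 data set reports no path followed from this saddle point at a DFT level; it assigned the saddle point to this reaction with a trained classifier; the energies, at B3LYP-D3/TZVP, are the set's own, and the bond orders and charges are ours, at B3LYP-D3(BJ)/def2-SVP on the set's geometries. The calculation gives a 66.0 kcal/mol barrier in electronic energy at B3LYP-D3/TZVP in the gas phase (above the reactant as the data set optimised it on its own). Between the two sides it gives a 14.3 kcal/mol reaction energy in electronic energy at B3LYP-D3/TZVP in the gas phase (between the molecules of the two sides, each as the data set optimised it on its own). For the back reaction it gives a reverse barrier of 51.7 kcal/mol in electronic energy at B3LYP-D3/TZVP in the gas phase (above the separate products, each as the data set optimised it on its own).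

Verdicts, item by item. On the barrier: the blind forecast of 45.0 kcal/mol for the barrier in electronic energy at B3LYP-D3/TZVP in the gas phase (above the reactant as the data set optimised it on its own) came out 21.0 kcal/mol too low. On the bond from the isopropyl carbon to the acetal oxygen: the blind forecast of 2.20 Å for C3-O8 at the transition state came out 0.26 Å too short. On the bond from the methylene carbon to the hydroxylamine oxygen: the forecast of 1.85 Å for C6-O9 came out 0.30 Å too long. On the position of the saddle point: the blind forecast that the transition state would be central holds: the transition state is central.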